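I start with the ring of atoms in which the bonds change, and for that I need the drawing: `[N-:8]=[N+:2]=[O:9].COC(=O)O[CH:7]=[CH2:4]>>COC(=O)O[C@H:7]1[N:8]=[N:2][O:9][CH2:4]1`. At the transition state the reacting atoms form a ring of five: N8, N2, O9, C4 and C7. As drawn, from left to right, this step is a 1,3-dipolar cycloaddition of nitrous oxide to an alkene. C4 is the methylene end of the alkene. C7 is the end that bears the methyl carbonate group. Two bonds form: O9-C4 and N8-C7. C4-C7 drops to a single bond. O9-N2 drops to a single bond.

Now the geometries. I work with structures from B3LYP-D3(BJ)/def2-SVP in gas phase: the saddle point and the minima on both sides were optimised there. Every other level I take up is a single point on those geometries. How high is the barrier? What is the reaction energy? How far do those numbers differ from level to level?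

Unless the sentence names something else, read every energy as electronic energy at B3LYP-D3(BJ)/def2-SVP in the gas phase and every barrier as measured from the separated molecules. The calculation gives a barrier of 28.1 kcal/mol in electronic energy above the separated molecules at B3LYP-D3(BJ)/def2-SVP in the gas phase. For the step as a whole I have a -5.4 kcal/mol reaction energy in electronic energy between the separate, relaxed molecules of the two sides at B3LYP-D3(BJ)/def2-SVP in the gas phase. That is my reference.

I take the B3LYP levels next. What does B3LYP/6-31G(d) give? On those geometries I find a barrier of 31.0 kcal/mol in electronic energy above the separated molecules at B3LYP/6-31G(d)//B3LYP-D3(BJ)/def2-SVP in the gas phase. Its companion is a -6.9 kcal/mol reaction energy in electronic energy between the separate, relaxed molecules of the two sides at B3LYP/6-31G(d)//B3LYP-D3(BJ)/def2-SVP in the gas phase. With B3LYP-D3(BJ)/def2-SVP as the reference, B3LYP/6-31G(d)//B3LYP-D3(BJ)/def2-SVP gives a barrier, counted from the separated molecules, that is 2.9 kcal/mol higher, in electronic energy in the gas phase.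

Now I stay with that basis set and take the next level. What does B3LYP-D3(BJ)/6-31G(d) give? I get a barrier of 25.7 kcal/mol in electronic energy above the separated molecules at B3LYP-D3(BJ)/6-31G(d)//B3LYP-D3(BJ)/def2-SVP in the gas phase. Beside it stands a -10.5 kcal/mol reaction energy in electronic energy between the separate, relaxed molecules of the two sides at B3LYP-D3(BJ)/6-31G(d)//B3LYP-D3(BJ)/def2-SVP in the gas phase. With B3LYP-D3(BJ)/def2-SVP as the reference, B3LYP-D3(BJ)/6-31G(d)//B3LYP-D3(BJ)/def2-SVP gives a barrier, counted from the separated molecules, that is 2.4 kcal/mol lower, in electronic energy in the gas phase.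

On to the other functionals, one at a time. What about PBE0-D3(BJ)/def2-SVP? On those geometries it yields a barrier of 28.6 kcal/mol in electronic energy above the separated molecules at PBE0-D3(BJ)/def2-SVP//B3LYP-D3(BJ)/def2-SVP in the gas phase. For the step as a whole it has a -10.2 kcal/mol reaction energy in electronic energy between the separate, relaxed molecules of the two sides at PBE0-D3(BJ)/def2-SVP//B3LYP-D3(BJ)/def2-SVP in the gas phase. With B3LYP-D3(BJ)/def2-SVP as the reference, PBE0-D3(BJ)/def2-SVP//B3LYP-D3(BJ)/def2-SVP moves the barrier, counted from the separated molecules, by no more than 0.5 kcal/mol, in electronic energy in the gas phase: the two values count as about the same.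

What about ωB97X-D/def2-SVP? Computed here is a barrier of 32.7 kcal/mol in electronic energy above the separated molecules at ωB97X-D/def2-SVP//B3LYP-D3(BJ)/def2-SVP in the gas phase. Its partner is a -9.3 kcal/mol reaction energy in electronic energy between the separate, relaxed molecules of the two sides at ωB97X-D/def2-SVP//B3LYP-D3(BJ)/def2-SVP in the gas phase. With B3LYP-D3(BJ)/def2-SVP as the reference, ωB97X-D/def2-SVP//B3LYP-D3(BJ)/def2-SVP gives a barrier, counted from the separated molecules, that is 4.6 kcal/mol higher, in electronic energy in the gas phase.

One level remains: M06-2X/def2-TZVP. What does it give? On the same geometries it comes out at a barrier of 35.7 kcal/mol in electronic energy above the separated molecules at M06-2X/def2-TZVP//B3LYP-D3(BJ)/def2-SVP in the gas phase. The step as a whole comes with a -8.1 kcal/mol reaction energy in electronic energy between the separate, relaxed molecules of the two sides at M06-2X/def2-TZVP//B3LYP-D3(BJ)/def2-SVP in the gas phase. With B3LYP-D3(BJ)/def2-SVP as the reference, M06-2X/def2-TZVP//B3LYP-D3(BJ)/def2-SVP gives a barrier, counted from the separated molecules, that is 7.6 kcal/mol higher, in electronic energy in the gas phase.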